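Let us start with what sits on the reacting atoms in `CC1(C)CC(=O)[N-:4][N+:8]1=[CH2:3].[CH2:2]=[O:5]>>CC1(C)CC(=O)[N:4]2[N:8]1[CH2:3][CH2:2][O:5]2`. On the left we have a five-membered ring with two nitrogens side by side, N4 and N8. N4 carries the formal negative charge and is bonded to the carbonyl carbon of the ring. N8 carries the formal positive charge. It is bonded to the ring carbon with the two methyl groups, and outside the ring it holds the methylene end C3 by a double bond. The partner is a bare carbonyl group: C2 is doubly bonded to O5 and carries two hydrogens.

Now we read across the arrow. Two bonds form: C3-C2 joins the two carbons, and N4-O5 joins nitrogen to oxygen. C3-N8 drops to a single bond, and C2-O5 drops to a single bond. The atoms N4, N8, C3, C2 and O5 make up a new five-membered ring, fused to the old one along the nitrogen-nitrogen bond.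

As drawn, from left to right, this step is a 1,3-dipolar cycloaddition of an azomethine imine to a carbonyl group. This way round is one of two ways in which these two partners could add; calculation alone does not settle which way such partners take in an experiment.

We have the saddle point and the minima on both sides optimised at B3LYP-D3(BJ)/def2-SVP, and the three other levels here are single points on those geometries. Three questions go on the board. How high is the saddle point? How far does that figure differ from level to level? Where does the product lie against the separated molecules?

We need one convention in place: unless the sentence names something else, read every energy as electronic energy at B3LYP-D3(BJ)/def2-SVP in the gas phase and every barrier as measured from the separated molecules. The saddle point of this step carries a barrier that comes to 12.4 kcal/mol in electronic energy above the separated molecules at B3LYP-D3(BJ)/def2-SVP in the gas phase. Our opening single point gives a barrier that comes to 16.2 kcal/mol in electronic energy above the separated molecules at B3LYP/6-31G(d)//B3LYP-D3(BJ)/def2-SVP in the gas phase. The next one yields a barrier that comes to 17.7 kcal/mol in electronic energy above the separated molecules at M06-2X/6-311+G(d,p)//B3LYP-D3(BJ)/def2-SVP in the gas phase. For the remaining single point we write down a barrier that comes to 17.6 kcal/mol in electronic energy above the separated molecules at ωB97X-D/def2-TZVP//B3LYP-D3(BJ)/def2-SVP in the gas phase.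

Now we turn to the product end of the path. Beside the separated reactants, the fused product comes with a reaction energy of 7.7 kcal/mol in electronic energy between the separate, relaxed molecules of the two sides at B3LYP-D3(BJ)/def2-SVP in the gas phase. The same pair of sides has a reaction energy of 10.8 kcal/mol in electronic energy between the separate, relaxed molecules of the two sides at B3LYP/6-31G(d)//B3LYP-D3(BJ)/def2-SVP in the gas phase. On the board next goes a reaction energy of 5.4 kcal/mol in electronic energy between the separate, relaxed molecules of the two sides at M06-2X/6-311+G(d,p)//B3LYP-D3(BJ)/def2-SVP in the gas phase. The column closes with a reaction energy of 7.3 kcal/mol in electronic energy between the separate, relaxed molecules of the two sides at ωB97X-D/def2-TZVP//B3LYP-D3(BJ)/def2-SVP in the gas phase.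

Back to the saddle point, then, and to the distance between each single point and the level of the geometry. Taking the levels in the same order, set against B3LYP-D3(BJ)/def2-SVP, B3LYP/6-31G(d)//B3LYP-D3(BJ)/def2-SVP raises the barrier, counted from the separated molecules, by 3.8 kcal/mol; both barriers are in electronic energy in the gas phase. For the next entry on the board, set against B3LYP-D3(BJ)/def2-SVP, M06-2X/6-311+G(d,p)//B3LYP-D3(BJ)/def2-SVP raises the barrier, counted from the separated molecules, by 5.3 kcal/mol; both barriers are in electronic energy in the gas phase. And for the remaining entry, set against B3LYP-D3(BJ)/def2-SVP, ωB97X-D/def2-TZVP//B3LYP-D3(BJ)/def2-SVP raises the barrier, counted from the separated molecules, by 5.2 kcal/mol; both barriers are in electronic energy in the gas phase.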